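`[c:9]1([c:7]([cH:1]ccc1)-[c:8]1[s:5]c(N)c([c:6]1[CH2:2]C(C)(C)C)C(c1ccc(cc1)Cl)=O)[CH3:4]`

The groups flanking the moving part, C7-C8, are a methyl group on the tolyl ring and a neopentyl arm on the thiophene ring. The thiophene ring also holds an amino group on the carbon bonded to S5, and a chlorobenzoyl group on the carbon between that one and C6, as drawn: `[c:9]1([c:7]([cH:1]ccc1)-[c:8]1[s:5]c(N)c([c:6]1[CH2:2]C(C)(C)C)C(c1ccc(cc1)Cl)=O)[CH3:4]`

The step is a rotation about the bond between two aromatic rings, through the flat form. Of the four atoms beside the axis, C6 bears a methylene carbon, S5 is bare, C9 bears a methyl group and C1 bears a hydrogen.

The forecaster read every position beside the bond as occupied, apart from the bare S5 and the lone hydrogen on C1, and pictured a strongly twisted start. It stopped short of a perpendicular start, reasoning that some conjugation between the rings survived and that the thiophene splayed its substituents outward. For the flat form it pressed the methyl against sulfur and the C1 hydrogen against the neopentyl methylene, and it judged this the milder arrangement, the alternative driving methyl into methylene. It took the methyl contact to be tolerable, given the long bonds and wide exterior angle at sulfur, and gave the hydrogen contact a similar price. It reasoned that the methylene hydrogens straddled the ring plane, that the tert-butyl group could lean away, and that the angles at C7 and C8 would splay to relieve strain. It counted regained conjugation, helped by the push-pull pairing of the amino and ketone groups on the thiophene, as repaying a little of the cost, and it treated the aroyl group as remote and mainly electronic. Adding these up, the forecaster expected a moderate barrier.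

The source of both geometries and energies is OrbMol v2, which is a neural network potential. The twist about C7-C8 passes from about 65° through 4° at the saddle point to about 60°. The guess for the twist at the start, 63°, lay about 2° too narrow. In the flat form C9 lines up with S5, and C1 with C6. A second flat form, C9 beside C6, was left out. Where C9 passes S5, the nearest approach is H4···S5 at 2.60 Å; at the saddle point, where C1 meets C6, H1···H2 is down to 1.68 Å. The potential aims to copy ωB97M-V with def2-TZVPD. At the saddle point C7-C8 comes to 1.50 Å; it is 1.48 Å in the form it leaves and 1.48 Å in the form it reaches. The angle C7-C8-S5 moves from 118° in the form it leaves to 119° at the saddle point and to 119° in the form it reaches. The torsion angle C9-C7-C8-C6 measures 176° at the saddle point.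

Gas-phase electronic energy is meant, counted from the starting form, if nothing else is said. The step passes over a 14.6 kcal/mol barrier in electronic energy. The path began from a single starting conformer. On the barrier in electronic energy the forecaster offered 8.0 kcal/mol, which is 6.6 kcal/mol too low. The same step carries a barrier of 16.2 kcal/mol in free energy at 298 K, Grimme's treatment of low modes. Its counterpart is a return barrier of 13.6 kcal/mol in electronic energy. The step ends 1.0 kcal/mol above its start in electronic energy; in free energy at 298 K the end lies at 1.1 kcal/mol against the start.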